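What sits on the reacting atoms before anything happens? Take the nitrile oxide `Fc1ccc([C:3]#[N+:2][O-:7])cc1` and the alkyne `COC[C:9]#[CH:5]`. In the nitrile oxide, C3 carries the fluorophenyl ring, N2 stands next to it, and O7 is bonded to N2. In the alkyne, C5 carries only a hydrogen, while C9 carries the methoxymethyl group. Each molecule offers two reacting ends, and the two ends of the alkyne are plainly different.

What does the drawing leave open? Only the pairing of those ends. On the substituted carbon at oxygen path, `Fc1ccc([C:3]#[N+:2][O-:7])cc1.COC[C:9]#[CH:5]>>COC[c:9]1[o:7][n:2][c:3](-c2ccc(F)cc2)[cH:5]1`, C3-C5 forms and O7-C9 forms. The product is `COC[c:9]1[cH:5][c:3](-c2ccc(F)cc2)[n:2][o:7]1`, whose ring runs O7, N2, C3, C5, C9, with C5 and its hydrogen standing between the two substituted ring carbons. On the substituted carbon at carbon path, `Fc1ccc([C:3]#[N+:2][O-:7])cc1.COC[C:9]#[CH:5]>>COC[c:9]1[c:3](-c2ccc(F)cc2)[n:2][o:7][cH:5]1`, C3-C9 forms and O7-C5 forms. That product is `COC[c:9]1[cH:5][o:7][n:2][c:3]1-c1ccc(F)cc1`, whose ring runs O7, N2, C3, C9, C5, with the aryl ring and the methoxymethyl group on neighbouring carbons. Each path forms two new bonds, and no bond is drawn as breaking on either. At the transition state of each path, the reacting atoms form a ring of five atoms.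

What would one expect from the structures alone? The forecaster reasoned that the slender oxygen end would bond most easily to a substituted alkyne carbon. The forecaster reasoned that the aryl ring on C3 and the methoxymethyl group on C9 would be forced into proximity on a path joining C3 to C9. The forecaster argued that the orbital preference of C5 for C3 would point the same way. The forecaster judged that the methoxymethyl group would be only moderately large and guessed a definite size for the gap. The forecaster expected that the substituted carbon at oxygen path would have the lower barrier.

Here the level is ωB97M-V/def2-TZVP//B3LYP-D3(BJ)/def2-SVP in the gas phase, energies are told in electronic energy and a barrier is measured from the separated molecules, save where something else is named. On the order of the two barriers, the blind forecast that the substituted carbon at oxygen path would have the lower barrier holds: the barrier in electronic energy above the separated molecules at ωB97M-V/def2-TZVP//B3LYP-D3(BJ)/def2-SVP in the gas phase on the substituted carbon at carbon path, 14.2 kcal/mol, is higher than that on the substituted carbon at oxygen path, 13.0 kcal/mol. The blind forecast of 2.5 kcal/mol for the gap by which the substituted carbon at oxygen path would lie below the other, both barriers taken in electronic energy above the separated molecules at ωB97M-V/def2-TZVP//B3LYP-D3(BJ)/def2-SVP in the gas phase, came out 1.3 kcal/mol too large, which counts as a hit.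

What does this leave for the fork itself? The substituted carbon at oxygen path is favoured over the substituted carbon at carbon path, of the paths computed. By how much? The barrier in electronic energy above the separated molecules at ωB97M-V/def2-TZVP//B3LYP-D3(BJ)/def2-SVP in the gas phase of the substituted carbon at oxygen path lies 1.2 kcal/mol below that of the substituted carbon at carbon path.

A sceptic still has to ask what the two saddle points look like. The terms of that comparison need fixing at this point: charges are IAO charges and bond orders are Wiberg bond orders in the IAO basis, at B3LYP-D3(BJ)/def2-SVP. How long are the new bonds? The optimised structure of one path has C3-C5 at 2.21 Å and O7-C9 at 2.37 Å at the transition state of the substituted carbon at oxygen path. The rival structure has C3-C9 at 2.26 Å and O7-C5 at 2.24 Å at the transition state of the substituted carbon at carbon path. Does that second pair keep pace? At the transition state of the substituted carbon at carbon path, C3-C9 and O7-C5 are about equally far along. Where on each path does the saddle point sit? The transition state is early in both paths.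

Charges are the next thing to test, beginning with the two atoms of the nitrile oxide that make new bonds. The two paths are about the same in the charge on C3 and the charge on O7, all at the transition state. What of the alkyne carbons? One saddle point carries -0.25 e on C5 at the transition state of the substituted carbon at oxygen path and -0.01 e on C9. Its rival carries -0.10 e on C9 at the transition state of the substituted carbon at carbon path and -0.17 e on C5.

Do the two products stand apart in energy? The reaction energy in electronic energy between the separate, relaxed molecules of the two sides at ωB97M-V/def2-TZVP//B3LYP-D3(BJ)/def2-SVP in the gas phase on the substituted carbon at carbon path, -85.5 kcal/mol, and that on the substituted carbon at oxygen path, -86.2 kcal/mol, are about the same.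

And with the method behind the geometries? The barrier in electronic energy above the separated molecules at B3LYP-D3(BJ)/def2-SVP in the gas phase on the substituted carbon at carbon path, 9.7 kcal/mol, and that on the substituted carbon at oxygen path, 8.9 kcal/mol, are about the same.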